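Take the ring of six atoms in `O=[S@:7]1[CH2:6][C:1](c2cccnc2)=[CH:4][CH2:2][O:8]1`: S7, C6, C1, C4, C2 and O8, closed by the link from O8 back to S7. What can be read from the drawing alone? S7 also carries an oxygen outside the ring. C6 and C2 are methylene carbons, C4 bears one hydrogen, and C1 bears the pyridine ring. C1-C4 is the carbon-carbon double bond of the ring.

What has to happen to this ring? The drawn reaction says it: `O=[S@:7]1[CH2:6][C:1](c2cccnc2)=[CH:4][CH2:2][O:8]1>>O=[S:7]=[O:8].c1cncc([C:1](=[CH2:6])[CH:4]=[CH2:2])c1`. C6-S7 breaks and C2-O8 breaks, and the ring opens into two molecules, sulfur dioxide `O=[S:7]=[O:8]` and the diene `[CH2:2]=[CH:4][C:1](=[CH2:6])c1cccnc1`. C6-S7 ties the methylene carbon on C1 to sulfur, and C2-O8 ties the methylene carbon on C4 to the ring oxygen. In the drawn products, C6-C1 rises to a double bond, C4-C2 rises to a double bond, C1-C4 drops to a single bond, and O8-S7 rises to a double bond. The four carbons C6, C1, C4 and C2 end up in the diene, with the pyridine ring still on C1.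

Where, then, is the fork? The bonds offer none. The second drawing, `O=[S@@:7]1[CH2:6][C:1](c2cccnc2)=[CH:4][CH2:2][O:8]1>>O=[S:7]=[O:8].c1cncc([C:1](=[CH2:6])[CH:4]=[CH2:2])c1`, carries the same labels and breaks the same two bonds. Its starting structure, `O=[S@@:7]1[CH2:6][C:1](c2cccnc2)=[CH:4][CH2:2][O:8]1`, is written with the opposite configuration at S7. The two paths go by the names endo and exo, the endo path drawn from `O=[S@]1CC(c2cccnc2)=CCO1` and the exo path from `O=[S@@]1CC(c2cccnc2)=CCO1`, and on each the reacting atoms form a ring of six at the transition state. These two starting structures are mirror images, and either enantiomer can take either path, so the fork does not lie in the configuration at S7.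

One ring, one set of bonds, one pair of products: what is there to tell the paths apart, and does it reach the barrier? Three things have to be known. How long are the two breaking bonds at each transition state? How high is each barrier? And what separates the two transition states?

A drawing fixes which atoms are joined, and it gives no lengths. Anyone judging these bonds needs the terms as well: the bond orders are of Wiberg's kind, in the IAO basis and the charges are IAO charges, at B3LYP-D3(BJ)/def2-SVP. On the endo path, the optimised structure has 2.21 Å for C6-S7 and 2.02 Å for C2-O8 at the endo transition state. On the exo path, the saddle point shows 2.26 Å for C6-S7 and 1.99 Å for C2-O8 at the exo transition state. Where do these structures stand along their paths? The transition state is central in both paths.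

A length is one thing and a height another, and a height needs a stated zero. Unless something else is named, an energy here is an electronic energy at ωB97M-V/def2-TZVP on geometries from B3LYP-D3(BJ)/def2-SVP in the gas phase, and a barrier is counted from the reactant at its lowest located minimum. Set the two paths side by side, and from the exo path to the endo path the barrier in electronic energy above the reactant at its lowest located minimum at ωB97M-V/def2-TZVP//B3LYP-D3(BJ)/def2-SVP in the gas phase goes down by 2.8 kcal/mol, from 26.0 kcal/mol to 23.2 kcal/mol. On these barriers, the endo path is favoured over the exo path, of the paths computed.

What separates the two transition states? Start with the carbon-sulfur bond: C6-S7 at the endo transition state, 2.21 Å, is shorter than that bond at the exo transition state, 2.26 Å. Now the other breaking bond and the atoms around the ring: the two paths are about the same in the C2-O8 distance, the charge on C6, the charge on C2 and the charge on S7, all at the transition state. The ring oxygen still has to be looked at, and for it the calculation has -0.70 e on O8 at the endo transition state beside -0.68 e on O8 at the exo transition state.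

What of the far end of each path? The reaction energy in electronic energy between the separate, relaxed molecules of the two sides at ωB97M-V/def2-TZVP//B3LYP-D3(BJ)/def2-SVP in the gas phase on the exo path, 10.0 kcal/mol, and that on the endo path, 10.0 kcal/mol, are about the same. A sceptic has one question left: how far does the gap hang on the method? The barrier in electronic energy above the reactant at its lowest located minimum at B3LYP-D3(BJ)/def2-SVP in the gas phase on the exo path, 21.3 kcal/mol, is higher than that on the endo path, 18.9 kcal/mol.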